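`C[C:2]([CH:5]=[CH2:11])=[CH2:7].O=C1C=CC(=O)[CH:3]=[C:4]1Cl`
`C[C:2]([CH:5]=[CH2:11])=[CH2:7].O=C1C=C(Cl)C(=O)[CH:10]=[CH:9]1`

Let's start with what we can read off the board. The diene `[CH2:11]=[CH:5][C:2](=[CH2:7])C` carries a methyl group on C2, the inner carbon joined to both C5 and C7. Its two termini are C7, bonded to that methyl-bearing carbon, and C11, bonded to C5. The quinone `O=C1C=CC(=O)C(Cl)=C1` is a ring of six carbons with two carbonyl groups and two ring double bonds. One of these, C3-C4, has chlorine on C4 and hydrogen on C3. The other, C9-C10, has hydrogen on both carbons, and C10 is bonded to the carbonyl carbon that also neighbours the chlorine-bearing carbon.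

We can write one case out in full: `C[C:2]([CH:5]=[CH2:11])=[CH2:7].O=C1C=C(Cl)C(=O)[CH:10]=[CH:9]1>>C[C:2]1=[CH:5][CH2:11][C@@H:10]2C(=O)C(Cl)=CC(=O)[C@@H:9]2[CH2:7]1`. In every path the diene termini add across one quinone double bond, and the reacting atoms form a ring of six at the transition state. C5-C2 rises to a double bond, while C11-C5 and C2-C7 each drop to a single bond. The fork lies in which quinone bond reacts and which way round the diene adds. C11-C10 and C7-C9 form in path 3 (endo) and path 4 (exo), while C11-C9 and C7-C10 form in path 1 (endo) and path 2 (exo); in all four, C9-C10 drops to a single bond. C11-C3 and C7-C4 form in path 8 (exo) and path 7 (endo), while C11-C4 and C7-C3 form in path 5 (endo) and path 6 (exo); in all four, C3-C4 drops to a single bond.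

The forecaster reasoned that the methyl group on C2 would push electron density onto C7. It reasoned that the chlorine on C4 would shift the largest acceptor coefficient onto C3. The forecaster argued that C7 onto C3 would be the best electronic match, and that path 5 and path 6 would gain from it. The forecaster expected that C7 onto the chlorine-bearing C4 would be mismatched, and that path 7 and path 8 would have the highest barriers. The forecaster judged that C9-C10 would be less activated. It reasoned that the carbonyl next to C10 would be the stronger acceptor and mistakenly took this to favour C7 onto C10, so that path 1 and path 2 should edge out path 3 and path 4; such an acceptor would in fact make the far carbon, C9, the more electrophilic one. The forecaster expected that endo would beat exo in every orientation, and that the endo path on C9-C10 should slip between the two paths on C3-C4.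

Unless something else is named, an energy here is an electronic energy at ωB97M-V/def2-TZVP on geometries from B3LYP-D3(BJ)/def2-SVP in the gas phase, and a barrier is counted from the separated molecules. The blind forecast that the barriers would rise in the order path 5, path 1, path 6, path 3, path 2, path 4, path 7 and path 8 does not hold: in rising order of the barrier in electronic energy above the separated molecules at ωB97M-V/def2-TZVP//B3LYP-D3(BJ)/def2-SVP in the gas phase: path 1, 11.8 kcal/mol, and path 3, 11.8 kcal/mol, about the same; path 5, 13.5 kcal/mol, and path 7, 14.0 kcal/mol, about the same; path 2, 15.8 kcal/mol, and path 4, 15.8 kcal/mol, about the same; path 6, 16.9 kcal/mol, and path 8, 17.2 kcal/mol, about the same.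

Now we walk up to each saddle point. Bond orders are Wiberg bond orders in the IAO basis, at B3LYP-D3(BJ)/def2-SVP. We begin on C9-C10 with the endo member that joins C7 to C9, whose saddle point shows lengths of 2.30 Å for C11-C10 and 2.19 Å for C7-C9 at the transition state of path 3. There, C11-C10 has covered 31% of the way to its product bond order, and C7-C9 has covered 36% of the way to its product bond order. Its exo partner shows lengths of 2.32 Å for C11-C10 and 2.22 Å for C7-C9 at the transition state of path 4. Next comes C7 on C10: the endo member has lengths of 2.25 Å for C11-C9 and 2.25 Å for C7-C10 at the transition state of path 1, and the exo member has lengths of 2.26 Å for C11-C9 and 2.25 Å for C7-C10 at the transition state of path 2.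

We move to C3-C4, with C7 on C4. The exo member shows lengths of 2.19 Å for C11-C3 and 2.33 Å for C7-C4 at the transition state of path 8. Here, C11-C3 has covered 39% of the way to its product bond order, and C7-C4 has covered 31% of the way to its product bond order. The endo member shows lengths of 2.12 Å for C11-C3 and 2.34 Å for C7-C4 at the transition state of path 7. Here, C11-C3 has covered 42% of the way to its product bond order, and C7-C4 has covered 29% of the way to its product bond order. The remaining pair puts C7 on C3: the endo member has lengths of 2.42 Å for C11-C4 and 2.08 Å for C7-C3 at the transition state of path 5, and the exo member has lengths of 2.38 Å for C11-C4 and 2.13 Å for C7-C3 at the transition state of path 6.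

Where does that leave path 1 beside path 3? The barrier in electronic energy above the separated molecules at ωB97M-V/def2-TZVP//B3LYP-D3(BJ)/def2-SVP in the gas phase of path 1 and that of path 3 lie 0.0 kcal/mol apart, which counts as about the same. Path 1 and path 3 lie too close to name a winner. The whole series has a range of 5.4 kcal/mol between the lowest and the highest value of the barrier in electronic energy above the separated molecules at ωB97M-V/def2-TZVP//B3LYP-D3(BJ)/def2-SVP in the gas phase in the series.

How do the two new bonds compare inside each path? At the transition state of path 1, C11-C9 and C7-C10 are about equally far along, and at the transition state of path 2, C7-C10 and C11-C9 are about equally far along. At the transition state of path 4, C7-C9 and C11-C10 are about equally far along. On the pair with C7 on C3, C7-C3 is further along than C11-C4 at the transition state of path 5, and C7-C3 is further along than C11-C4 at the transition state of path 6. As for the position along the path, the transition state is early in all eight paths.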